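Let me start with what the forecaster could see. It had the structures and the bonds that change. It had no number of the calculation, and no geometry of the saddle point. I begin with the same drawing: `F[C:6][F:9].CC[C:7]#[C:4]C(F)F>>CC[C:7]1=[C:4](C(F)F)[C@:6]1(F)[F:9]`.

As drawn, from left to right, this step is an addition of a singlet carbene to an alkyne (a cyclopropene forms).

Partner A is `F[C:6][F:9]`, which bears C6 and F9, and partner B is `CC[C:7]#[C:4]C(F)F`, which bears C4 and C7.

I read the structures next. C6 carries two fluorines and forms no bond to carbon yet. C7 carries the ethyl group. C4 carries the difluoromethyl group. C7 and C4 are joined by a triple bond on the left and by a double bond on the right. Two bonds form, C6-C7 and C6-C4. The product holds a three-membered ring.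

Now I write down the forecaster's line, one step at a time. The forecaster reasoned that partner A was electrophilic at C6. It mistakenly thought the fluorine lone pairs, which in fact donate strongly in this carbene, would feed the empty p orbital only weakly. The filled pi orbital of partner B should then donate into that empty orbital. The forecaster pictured an uneven approach with one new bond ahead of the other.

Which carbon should lead? The forecaster argued that the ethyl group could stabilize positive character on C7. It reasoned that the difluoromethyl group would destabilize such character on C4. C6 should therefore bond preferentially to C4. The forecaster concluded that C6-C4 would be the shorter forming bond, and it expected C6-C7 to be the longer one.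

The barrier comes next in that line. The difluoromethyl group should make partner B a poorer donor overall. The forecaster judged partner A a stabilized and sluggish carbene. Both points should push the barrier up. It guessed a barrier of moderate height above the weakly bound complex.

One question remained for the forecaster, the position of the transition state. The forecaster reasoned that two strong new bonds would make the reaction quite exothermic. It expected both forming bonds to be still long at the transition state, and it concluded that the saddle point would lie on the early side.

That is the whole line, and I commit to it as it stands. Now I go to the calculation, and I begin with the energies. Unless something else is named, an energy here is a free energy (harmonic, 1 M) at ωB97M-V/def2-TZVP on geometries from B3LYP-D3(BJ)/def2-SVP in the gas phase, and a barrier is counted from the complex of the two partners.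

The step as a whole comes with a -40.6 kcal/mol reaction energy in free energy (harmonic, 1 M) between the minima at the two ends of the path at ωB97M-V/def2-TZVP//B3LYP-D3(BJ)/def2-SVP in the gas phase. For the climb itself the calculation gives a barrier of 16.4 kcal/mol in free energy (harmonic, 1 M) above the complex of the two partners at ωB97M-V/def2-TZVP//B3LYP-D3(BJ)/def2-SVP in the gas phase. The blind forecast of 15.0 kcal/mol for the barrier in free energy (harmonic, 1 M) above the complex of the two partners at ωB97M-V/def2-TZVP//B3LYP-D3(BJ)/def2-SVP in the gas phase lies 1.4 kcal/mol under the calculated value and counts as a hit.

Geometry now, and I fix the product end for reference. The new ring there has C6-C7 at 1.46 Å at the product end of the path and C6-C4 at 1.45 Å.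

Then I move to the saddle point. The optimised structure has C6-C7 at 1.97 Å at the transition state. The forecast of 2.45 Å for C6-C7 is 0.48 Å longer than the calculated value.

I turn to the other forming bond and find C6-C4 at 2.49 Å. The forecast of 2.15 Å for C6-C4 is 0.34 Å shorter than the calculated value. Side by side, C6-C4 at the transition state, 2.49 Å, is longer than C6-C7, 1.97 Å. The forecast that C6-C4 would be the shorter forming bond does not hold.

One convention is still missing. By bond order is meant the Wiberg bond order in the IAO basis, by charge the IAO charge, at B3LYP-D3(BJ)/def2-SVP.

How far have the two forming bonds come at the saddle point? The calculation shows C6-C7 with a bond order of 0.39 at the transition state and C6-C4 with a bond order of 0.32. Among the bonds present from the start, I read C7-C4 with a bond order of 2.39 and C6-F9 with a bond order of 1.06.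

I put the forming bonds on a scale from one end of the path to the other. C6-C7 stands at 39% of its change in bond order, and C6-C4 stands at 30% of its change in bond order. The two forming bonds have made 34% of their change in bond order on average, and the structure has a synchronicity of 0.88 at the transition state.

The blind forecast that the transition state would be early holds: the transition state is early.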